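`FC(F)(c1cc2[nH]c([C@]3(CC43C[CH2:5][N:7]([CH2:1]C4)[C:4]([N:6](C)[CH3:2])=[O:3])c3ccc(cc3)-c3cc(ccc3)C#N)nc2cc1F)F`

A: Start with the rings. A piperidine shares its carbon opposite the nitrogen with a cyclopropane, a spiro junction. The neighbouring cyclopropane carbon holds a benzene ring, which bears a second benzene ring with a nitrile, and also a benzimidazole joined through the carbon between its nitrogens. The benzo ring of that benzimidazole carries fluorine and trifluoromethyl.

B: At the other end of the piperidine, the ring nitrogen N7 is bonded to the carbonyl carbon C4, which holds O3 and N6, and N6 carries two methyl groups. `FC(F)(c1cc2[nH]c([C@]3(CC43C[CH2:5][N:7]([CH2:1]C4)[C:4]([N:6](C)[CH3:2])=[O:3])c3ccc(cc3)-c3cc(ccc3)C#N)nc2cc1F)F`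

A: The moving part is C4-N7, the bond from the carbonyl carbon to the ring nitrogen.

B: What happens here is a turn about the bond from carbon to nitrogen in a urea.

A: What supplied the numbers?

B: A neural network potential named OrbMol v2 provided both geometries and energies.

A: The forecaster saw the drawing, the type of step and a note on the start, and no number. The forecaster reasoned that in a fully substituted urea the carbonyl was shared between two nitrogen donors, which left the partial double bond at C4-N7 fairly weak. The start looked strained as well, with the ring methylene C5 and a methyl on N6 crowding each other across the carbonyl, and the forecaster judged that this would twist both nitrogens and raise the minimum. At the saddle the forecaster pictured N7 turned roughly perpendicular to the carbonyl plane and clearly pyramidal, its lone pair no longer feeding the carbonyl. Two effects seemed to compensate in part: N6 would flatten and donate more strongly, and the ring and methyl groups would stop clashing. The forecaster therefore placed the barrier well below that of a simple amide and took the end to lie level with the start, as the distant spiro substituent barely distinguished C1 from C5. The aryl and benzimidazole groups seemed too far away to matter, and the axis was pictured stretching toward a single bond.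

B: What did the calculation find for the barrier?

A: Gas-phase electronic energy is meant, counted from the starting minimum, if nothing else is said. The computation gives a 6.8 kcal/mol barrier in electronic energy. The path started from a single starting conformer.

B: And the forecast of it?

A: On the barrier in electronic energy the forecaster named 8.0 kcal/mol, which is 1.2 kcal/mol too high. The thermal treatment gives 6.7 kcal/mol as the free energy of activation at 298 K and one atmosphere (low modes after Grimme).

B: How do the two ends compare?

A: The end lies at -0.2 kcal/mol in electronic energy against the start, which counts as level. In free energy at 298 K the end lies at -0.3 kcal/mol against the start.

B: Where do the ring carbons go?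

A: Before the turn C1 stands on the side of O3, and after the turn C5 does. At the saddle point C1 and C5 straddle the carbonyl plane and lean toward O3. The torsion O3-C4-N7-C5 runs from about 135° before the turn to 64° in the transition state and to about 5° after the turn.

B: And the axis?

A: At the saddle point C4-N7 stands at 1.43 Å; it is 1.39 Å before the turn and 1.39 Å after the turn. On the axis at the saddle point the forecaster named 1.44 Å, which is 0.01 Å too long. The angle sum at N7 moves from 347° through about 335° in the transition state to 347°.

B: What does the dimethylamino end do?

A: The group joined through N6-C4 turns as well. At the saddle point the departure from flat about N6-C4 comes to about 0°; it is about 45° before the turn and about 40° after the turn.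

B: What reference stands behind those energies?

A: OrbMol v2 was trained to match ωB97M-V in def2-TZVPD.

B: Was any other path left open at N7?

A: Only one of the two paths over the top was followed.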